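`O[C:9](O)=[O:4].C[C:7](N)=[CH2:8]`

The ring of atoms in which the bonds change holds four atoms at the saddle point, C7, C8, C9 and O4, in the reaction `O[C:9](O)=[O:4].C[C:7](N)=[CH2:8]>>C[C:7]1(N)[O:4][C:9](O)(O)[CH2:8]1`. In this step, as in every member of its class, a carbon-carbon bond forms, a carbon-oxygen bond forms, a carbon-carbon double bond becomes a single bond and a carbon-oxygen double bond becomes a single bond; the members are steps that start from two molecules, all from a public data set and recomputed here. For the class it counts which bonds change and which of them share an atom, nothing else in the molecules; no member has more than 10 non-hydrogen atoms. Carbonic acid has a single carbon, C9, which bears a double bond to O4 and two hydroxyl groups. The other molecule is an enamine: C7 bears a methyl group and an amino group, and a double bond joins it to C8, a methylene end with two hydrogens. Each molecule contributes one double bond to the reacting atoms, C7-C8 from the enamine and C9-O4 from the acid. C8-C9 forms, joining the methylene end of the enamine to the carbon of the acid. C7-O4 forms, joining the amino-bearing carbon to the oxygen of the acid's double bond. C7-C8 drops to a single bond, and C9-O4 drops to a single bond. The product is an oxetane, and its new ring is made up of O4, C7, C8 and C9. In that ring C7 bears the methyl group and the amino group, C9 bears the two hydroxyl groups, and C8 is a methylene group between them. One level throughout, B3LYP-D3(BJ)/def2-SVP, gas phase, geometries and harmonic frequencies included; in this class two molecules meet at the saddle point; each barrier is taken from the separated molecules. At absolute zero the vibrations still hold energy, the zero-point energy; its change up to the saddle point corrects the electronic barrier. This step's barrier is 32.6 kcal/mol in electronic energy and 33.2 kcal/mol with zero-point energy: a correction of +0.6 kcal/mol. Four in five of 181 counted steps of the class show a correction from +0.1 kcal/mol to +2.0 kcal/mol, median +1.0 kcal/mol; this step's correction lies inside that range. For a further step of the class: its electronic barrier plus 1.0 kcal/mol, margin 1.0 kcal/mol: enough in at least four of five counted steps. Here: 33.6 kcal/mol by the sum, 33.2 kcal/mol by the calculation: 0.4 kcal/mol apart, inside the margin.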